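`O=c1o[cH:1][cH:7][cH:8][c:3]1Cl.c1csc([C:5]#[CH:2])c1>>O=C1O[C@@H:1]2[CH:7]=[CH:8][C@@:3]1(Cl)[C:5](c1cccs1)=[CH:2]2`

`CO[c:3]1c(=O)o[cH:1][cH:7][cH:8]1.c1csc([C:5]#[CH:2])c1>>CO[C@@:3]12C(=O)O[C@@H:1]([CH:7]=[CH:8]1)[CH:2]=[C:5]2c1cccs1`

One class holds both reactions shown: taken from left to right as drawn, either one is a Diels-Alder reaction of a 2-pyrone with an alkyne.

Same alkyne on the left in both reactions: a thiophene ring on C5, and C5 triple-bonded to the terminal carbon C2. Same pyrone ring too, apart from one group: it runs from the carbonyl carbon through the ring oxygen to C1, C7, C8 and C3, then back to the carbonyl carbon. Each left-hand side is these two separate molecules; each right-hand side is one bridged bicyclic lactone.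

For the chloro member and the methoxy member alike, the right-hand side has two bonds that the left-hand side lacks: C3-C5 and C1-C2. No link between two atoms is gone. The drawn bond orders change in the same way in both. C5-C2 goes from triple to double. C3-C8 drops to a single bond, C7-C1 drops to a single bond, and C8-C7 rises to a double bond. The carbonyl carbon and the ring oxygen now form a bridge between C3 and C1.

The one thing changed from member to member is the group on C3: a chlorine atom in the chloro member, a methoxy group attached through its oxygen in the methoxy member. On both sides that group sits directly on an atom whose bonds change. On the left, C3 is a pyrone ring carbon between the carbonyl carbon and C8. On the right, C3 is a bridgehead bonded to the group, C5, C8 and the carbonyl carbon.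

Both reaction energies are defined alike: the difference between the separate, relaxed molecules of the two sides, with the left-hand side subtracted; the reaction energies compared are electronic ones, from the single level B3LYP-D3(BJ)/def2-SVP; the structures of reactants and products were optimised once, in the gas phase, and both media use them; lower means further towards the negative; at 1.0 kcal/mol or less apart, two reaction energies are too close to call.

In the gas phase the reaction energy of the chloro member is -34.3 kcal/mol and that of the methoxy member -34.4 kcal/mol, 0.1 kcal/mol from each other: no lower member is named.

For the reaction energy in a conductor-like polarizable continuum model of acetonitrile the calculation returns -32.4 kcal/mol for the chloro member and -30.0 kcal/mol for the methoxy member: a difference of 2.4 kcal/mol, and the chloro member lies lower.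

The difference, the methoxy member's reaction energy less the chloro member's, is itself a reaction energy: that of a formal exchange, the methoxy member's reaction run forwards and the chloro member's run backwards.

Putting the conductor-like model of acetonitrile in place of the gas phase shifts the chloro member's reaction energy by +1.9 kcal/mol and the methoxy member's by +4.4 kcal/mol; the difference between the two changes by 2.5 kcal/mol, from -0.1 kcal/mol to +2.4 kcal/mol.

For 533 counted pairs from 315 reactions of the class, 0.5 kcal/mol is the median size of a difference's change, 2.0 kcal/mol that of a reaction energy's shift; in eight pairs out of ten the change is 0.9 kcal/mol or less; of 414 pairs with a lower member in the gas phase, that member is still the lower in the conductor-like model of acetonitrile in 383, the other one in none, and the call is too close in 31; the pairs counted for the class include this pair.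

If a further pair from the class is to be judged, no correction is applied: the difference in the gas phase is taken over in the conductor-like model of acetonitrile, and eight times out of ten that misses by 0.9 kcal/mol or less; of the 414 ranked pairs the ranking survives in 383; one reaction energy alone shifts by 2.0 kcal/mol in the median, at least double the 0.5 kcal/mol of a difference; the accuracy of the continuum model is not what these counts test.

Carried over unchanged, this pair's difference would be off by 2.5 kcal/mol, outside the 0.9 kcal/mol allowed; the call is too close in the gas phase; in the conductor-like model of acetonitrile the lower reaction energy belongs to the chloro member.

How often such an estimate holds was counted on some computed cases of the class; for further cases it may hold less often.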